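`FC(F)[CH2:6][OH:5].Fc1c(F)c(F)c([C:1](C(F)F)=[O:8])c(F)c1F`

Look at what sits on the reacting atoms. The carbon C6 carries a difluoromethyl group, the hydrogen H6 and the hydroxyl oxygen O5, and O5 in turn carries H5. The carbonyl carbon C1 carries a difluoromethyl group and a pentafluorophenyl ring, and it is double-bonded to O8. Here is the reaction as drawn: `FC(F)[CH2:6][OH:5].Fc1c(F)c(F)c([C:1](C(F)F)=[O:8])c(F)c1F>>FC(F)[CH:6]=[O:5].Fc1c(F)c(F)c([C@H:1](C(F)F)[OH:8])c(F)c1F`. The step drawn here, read from left to right, is an uncatalysed transfer of two hydrogens from an alcohol to a carbonyl group.

What must change? H6-C6 and O5-H5 break, H6-C1 and H5-O8 form, C6-O5 rises to a double bond and C1-O8 drops to a single bond.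

What should you expect from these groups? The forecaster reasoned that the ring and the difluoromethyl group on C1 would pull electron density out of the carbonyl. It reasoned that C1 would then be very electrophilic and O8 a poor base. The forecaster thought that the difluoromethyl group on C6 would make the alcohol a weak hydride donor and H5 unusually acidic. The forecaster expected O5-H5 to change before H6-C1 because H5 would have a short path to O8. It expected the shift of H6 from C6 to C1 to lag and complete the step, so that the path would run in two stages through one saddle point. The transition state should be central since H6 would be shared between two carbons of comparable electron demand. The forecaster expected the electron-poor alcohol to raise the barrier.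

Now take the calculation along the path. Unless something else is named, barriers are counted from the complex of the two partners and given in electronic energy, in the gas phase, at B3LYP-D3(BJ)/def2-SVP. The charges are IAO charges and the bond orders are of Wiberg's kind, in the IAO basis.

Keep your eye on H6 and H5: 26% into the stretch of the path in which the bonds change, the electronic energy at B3LYP-D3(BJ)/def2-SVP in the gas phase stands at 16.9 kcal/mol above the complex of the two partners; H6-C1 is 1.78 Å long (bond order 0.09), H5-O8 is 1.51 Å long (0.14), H6-C6 is 1.12 Å long (0.84), O5-H5 is 0.98 Å long (0.72).

Where does the transition state lie? The transition state is reached at 51% of the stretch of the path in which the bonds change. The blind forecast that the transition state would be central holds: judged by how far the bond changes have come at the transition state, 51% on average (under 40% early, over 60% late), the transition state is central; the per cent of the stretch says where it lies on the way, which is another measure. And bond by bond? H6-C1, H5-O8, H6-C6 and O5-H5 are about equally far along at the transition state.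

How high is the saddle point? The calculation gives a 37.9 kcal/mol barrier above the complex of the two partners, in electronic energy at ωB97M-V/def2-TZVP//B3LYP-D3(BJ)/def2-SVP in the gas phase. The path's own figure is a 31.6 kcal/mol barrier above the complex of the two partners, in electronic energy at B3LYP-D3(BJ)/def2-SVP in the gas phase. The blind forecast of 29.0 kcal/mol for the barrier in electronic energy above the complex of the two partners at B3LYP-D3(BJ)/def2-SVP in the gas phase proved 2.6 kcal/mol too low.

Do the two transfers go as a pair? Along the path H5-O8 and H6-C1 change together, and along the path O5-H5 and H6-C6 change together. The blind forecast that the path would run in two stages does not hold: the path has a single stage. As for the sequence of O5-H5 and H6-C1, the forecast that O5-H5 would change before H6-C1 along the path stays open: the calculation does not settle it.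

Stay with the same two hydrogens, H6 and H5: 98% into the stretch of the path in which the bonds change, the electronic energy at B3LYP-D3(BJ)/def2-SVP in the gas phase stands at 14.4 kcal/mol above the complex of the two partners; H6-C1 is 1.11 Å long (bond order 0.85), H5-O8 is 0.98 Å long (0.77), H6-C6 is 1.87 Å long (0.06), O5-H5 is 1.71 Å long (0.09).

From the point at 98% of that stretch the energy has 12.4 kcal/mol yet to fall to the minimum at the product end of the path. The step comes with a reaction energy of 2.0 kcal/mol between the minima at the two ends of the path, in electronic energy at B3LYP-D3(BJ)/def2-SVP in the gas phase.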